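Two carbonyl partners meet the same imine, `C=[N:1][CH:9](C)C`. In `C[CH:6]=[O:5]` the carbon C6 carries a methyl group and a hydrogen. In `C[C:6](N)=[O:5]` the methyl group stays and an amino group replaces the hydrogen. The varied group therefore stands directly on an atom that gains a bond in the step. In both members N1-C6 forms, C9-O5 forms, C9-N1 breaks and C6-O5 drops to a single bond, so the isopropyl group passes from nitrogen to oxygen. The reacting atoms form a ring of four atoms at the transition state.

The forecaster reasoned that the outcome would hang on how willingly C6 accepts nitrogen and gives up its double bond. It reasoned that a carbonyl carbon bearing a hydrogen should turn tetrahedral with ease. The amino group was thought to push its lone pair into the carbonyl, and the forecaster argued that a tetrahedral C6 would forfeit that stabilisation. The forecaster concluded that the hydrogen member should have the lower barrier, and it guessed a size for the gap.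

The level is ωB97M-V/def2-TZVP//B3LYP-D3(BJ)/def2-SVP in the gas phase and the energies are given in electronic energy, unless something else is named; a barrier is counted from the complex of the two partners. The blind forecast that the hydrogen member would have the lower barrier holds: the barrier in electronic energy above the complex of the two partners at ωB97M-V/def2-TZVP//B3LYP-D3(BJ)/def2-SVP in the gas phase for the hydrogen member, 68.7 kcal/mol, is lower than that for the amino member, 81.6 kcal/mol. Now the gap between the two members. The barrier in electronic energy above the complex of the two partners at ωB97M-V/def2-TZVP//B3LYP-D3(BJ)/def2-SVP in the gas phase of the amino member lies 12.9 kcal/mol above that of the hydrogen member. The blind forecast of 6.0 kcal/mol for the gap by which the hydrogen member would lie below the other, both barriers taken in electronic energy above the complex of the two partners at ωB97M-V/def2-TZVP//B3LYP-D3(BJ)/def2-SVP in the gas phase, came out 6.9 kcal/mol too small.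

What do the two transition states look like, bond by bond? By bond order is meant the Wiberg bond order in the IAO basis, by charge the IAO charge, at B3LYP-D3(BJ)/def2-SVP. The amino group stands on C6. The bond to ask about now is N1-C6, which belongs to the ring along with C9-O5 and C9-N1. The optimised structures show N1-C6 at 1.49 Å and C9-O5 at 2.23 Å and C9-N1 at 2.13 Å at the transition state of the hydrogen member, against N1-C6 at 1.52 Å and C9-O5 at 2.19 Å and C9-N1 at 2.13 Å at the transition state of the amino member. The two members are about the same in the N1-C6 distance, the C9-N1 distance, the charge on O5 and the charge on C9, all at the transition state. The oxygen end of the ring does differ: C9-O5 at the transition state of the amino member, 2.19 Å, is shorter than that bond at the transition state of the hydrogen member, 2.23 Å.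

How evenly do the bonds change within each member? At the transition state of the hydrogen member, N1-C6 is further along than C9-N1, and at the transition state of the hydrogen member, C9-N1 is further along than C9-O5. At the transition state of the amino member, C9-N1 is less advanced than N1-C6, and at the transition state of the amino member, C9-O5 is less advanced than C9-N1. The transition state is late in both members.

The atom that bears the varied group comes next. The charge on C6 at the transition state of the hydrogen member, 0.23 e, is more negative than that at the transition state of the amino member, 0.42 e.

The step ends at `C=NC(C)OC(C)C` in one member and at `C=NC(C)(N)OC(C)C` in the other. The reaction energy in electronic energy between the minima at the two ends of the path at ωB97M-V/def2-TZVP//B3LYP-D3(BJ)/def2-SVP in the gas phase for the hydrogen member, -2.9 kcal/mol, is lower than that for the amino member, 12.4 kcal/mol.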